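Read the two molecules before anything else. In `CC(=O)O` the carbonyl carbon carries a methyl group and a hydroxyl group; in `CC(N)=O` the carbonyl carbon carries a methyl group and an amino group. Each molecule brings one carbonyl and one methyl group right next to it. There are two ways of combining them in these notes.

Channel 2 as drawn: `C[C:7](O)=[O:2].O=[C:4]([NH2:11])[CH3:6]>>O=[C:4]=[NH:11].C[C:7](O)([OH:2])[CH3:6]`. Reading the labels, C7 is the acid carbon and O2 its carbonyl oxygen. C4 is the amide carbon, C6 its methyl carbon, N11 its nitrogen and H11 one of the hydrogens on N11. In the reactants C6 sits on C4 and H11 on N11; in the products C6 sits on C7 and the former H11 on O2. C7-C6 and O2-H11 form, and C6-C4 and N11-H11 break. C4-N11 rises to a double bond and C7-O2 drops to a single bond. The product side holds two molecules, `N=C=O` and `CC(C)(O)O`. At the transition state the reacting atoms form a ring of six atoms.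

Channel 1 as drawn: `C[C:4](N)=[O:3].O=[C:7](O)[CH3:1]>>C[C:4](N)([O:3][C:7](=O)O)[CH3:1]`. The labels need care here: C4 is again the amide carbon and C7 again the acid carbon, but O3 is the amide oxygen and C1 the methyl carbon of the acid. C4-C1 and C7-O3 form, C1-C7 breaks, and C4-O3 drops to a single bond. The product side holds one molecule, `C[C:4]([CH3:1])(N)[O:3][C:7](=O)O`. In that product C4 carries two methyl groups, the amino group and O3, and C7 carries three oxygens. At the transition state the reacting atoms form a ring of four atoms.

What would one guess from these drawings? The forecaster reasoned that a methyl shift between two carbonyl carbons would be costly in both channels. The forecaster judged that the ring of four atoms in channel 1 would be geometrically awkward. The forecaster reasoned that the amide there would give up its carbonyl with nothing released. The forecaster thought that the hydrogen relay in channel 2 would be far easier than forcing an oxygen onto a carbonyl carbon. The forecaster expected that channel 2 would have the lower barrier.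

Unless something else is named, an energy here is an electronic energy at B3LYP-D3/TZVP in the gas phase, and a barrier is counted from the separate reactants, each as the data set optimised it on its own. The energies are the RGD1 data set's own, at B3LYP-D3/TZVP; the set assigned each saddle point to its reaction with a trained classifier and reports no path followed from any of them at a DFT level; bond orders and charges are ours, at B3LYP-D3(BJ)/def2-SVP on the data set's geometries. The blind forecast that channel 2 would have the lower barrier does not hold: the barrier in electronic energy at B3LYP-D3/TZVP in the gas phase (above the separate reactants, each as the data set optimised it on its own) on channel 1, 76.9 kcal/mol, and that on channel 2, 76.9 kcal/mol, are about the same.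

Now the two saddle points, each with its changing bonds. The transition state of channel 2 shows 2.13 Å for C7-C6 and 1.06 Å for O2-H11 and 2.07 Å for C6-C4 and 1.50 Å for N11-H11 at the transition state of channel 2. The ring of four atoms in channel 1 shows 2.28 Å for C4-C1 and 1.47 Å for C7-O3 and 2.04 Å for C1-C7 at the transition state of channel 1.

Back to the energies for a moment, with both barriers in hand: the barrier in electronic energy at B3LYP-D3/TZVP in the gas phase (above the separate reactants, each as the data set optimised it on its own) of channel 2 and that of channel 1 lie 0.0 kcal/mol apart, which counts as about the same. No winner is named among these channels: the data set holds further channels from this reactant that are not told here.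

A note on terms for the two saddle points: by bond order is meant the Wiberg bond order in the IAO basis, by charge the IAO charge, at B3LYP-D3(BJ)/def2-SVP on the data set's geometries. On the two bonds to H11 in channel 2: O2-H11 is further along than C7-C6 at the transition state of channel 2, and N11-H11 is further along than C7-C6 at the transition state of channel 2. Taking that saddle point as a whole, the transition state of channel 2 is late. For the two bonds that form in channel 1: C7-O3 is further along than C4-C1 at the transition state of channel 1. As a whole, the transition state of channel 1 is central. Turning to the product sides, the reaction energy in electronic energy at B3LYP-D3/TZVP in the gas phase (between the molecules of the two sides, each as the data set optimised it on its own) on channel 2, 16.5 kcal/mol, is higher than that on channel 1, -4.4 kcal/mol.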